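`COC/[N:8]=[C:5](\C)[O:4][C:3](C)=O>>COC[N:8]([C:5](C)=[O:4])[C:3](C)=O`

`COC(OC)/[N:8]=[C:5](\C)[O:4][C:3](C)=O>>COC(OC)[N:8]([C:5](C)=[O:4])[C:3](C)=O`

Read from left to right, both reactions drawn here are of one class: each is a Mumm rearrangement.

Both reactions share one reacting core. An acetyl group, with C3 as its carbonyl carbon, is attached through O4 to C5, and C5 also carries a methyl group and a double bond to N8. Each reactant is an isoimide. In both reactions the acetyl carbon C3 passes from oxygen to nitrogen: the N8-C3 bond forms and the O4-C3 bond breaks. In the same step the C5-O4 bond rises to a double bond and the C5-N8 bond drops to a single bond. The carbonyl oxygen on C3 and the methyl groups on C3 and C5 take no part in these changes.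

The two reactants differ in one group, and it stands directly on N8, the atom that gains the bond to C3. In the methoxymethyl member N8 bears a methylene carbon with one methoxy group. In the dimethoxymethyl member that carbon bears two methoxy groups and one hydrogen. The carbon of this group has no bond that forms or breaks, and each methoxy oxygen lies two bonds from N8. Each product is an imide: N8 carries two acetyl groups, one built on C3 and one on C5, and retains its methoxymethyl or dimethoxymethyl group.

No lower barrier is named where the two lie within 1.0 kcal/mol; a barrier means, for both members, the height above the reactant at its lowest located minimum; the numbers compared are electronic energies in the gas phase; the geometries come from B3LYP-D3(BJ)/def2-SVP for both levels.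

At B3LYP-D3(BJ)/def2-SVP the calculation gives 16.4 kcal/mol for the methoxymethyl member and 15.7 kcal/mol for the dimethoxymethyl member: the two lie 0.7 kcal/mol apart, too close to call.

For the methoxymethyl member the barrier at B3LYP-D3(BJ)/def2-TZVP is 16.4 kcal/mol, for the dimethoxymethyl member it is 15.3 kcal/mol: the dimethoxymethyl member has the lower one, by 1.1 kcal/mol.

From B3LYP-D3(BJ)/def2-SVP to B3LYP-D3(BJ)/def2-TZVP the methoxymethyl member's barrier moves by 0.0 kcal/mol and the dimethoxymethyl member's by -0.4 kcal/mol; the dimethoxymethyl member's barrier less the methoxymethyl member's makes a gap of -0.7 kcal/mol before the change and of -1.1 kcal/mol after, a move of 0.4 kcal/mol.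

Among 136 counted pairs that 109 reactions of the class form, a single barrier moves by a median of 0.5 kcal/mol, the gap of a pair by a median of 0.2 kcal/mol, signs left aside; eight of ten gaps keep within 0.4 kcal/mol; among the 70 pairs with a called gap at B3LYP-D3(BJ)/def2-SVP the order is the same at B3LYP-D3(BJ)/def2-TZVP for 67, the other way round for none and too close to call for 3; this pair is one of those counted.

Should a further pair of this class come up, what the gap is at B3LYP-D3(BJ)/def2-SVP serves as the estimate at B3LYP-D3(BJ)/def2-TZVP, and 0.4 kcal/mol is what eight of ten keep within; a single barrier is another matter: its median move, 0.5 kcal/mol, is at least twice the gap's, 0.2 kcal/mol; these numbers are on the change of level alone, not on how true either level is.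

For this pair the gap's move is 0.4 kcal/mol: within the 0.4 kcal/mol of eight in ten; at B3LYP-D3(BJ)/def2-SVP the two are too close to call; at B3LYP-D3(BJ)/def2-TZVP the dimethoxymethyl member has the lower barrier.

How often such an estimate holds was counted on some computed cases of the class; for further cases it may hold less often.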